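Question: for the ring contraction `C[C:8]1(C)C[CH:4]=[C:1](N)[C:6]1=O>>C[C:8]1(C)C[CH:4]1[C:1](N)=[C:6]=O`, what could be estimated from the structures alone about the transition state and its barrier, and what does the calculation give?

The forecaster could see the two drawn structures, the list of bonds that change, the method and the medium. It could see no energy, no length and no bond order. The reactant `C[C:8]1(C)C[CH:4]=[C:1](N)[C:6]1=O` is a five-membered ring. In it C8 carries two methyl groups and is bonded to the carbonyl carbon C6. C6 is bonded to C1, which bears the amino group, and C1 is joined by a double bond to C4. In the product `C[C:8]1(C)C[CH:4]1[C:1](N)=[C:6]=O` the atom C8 sits in a three-membered ring with C4, and C6 is the central carbon of a ketene unit that hangs outside the ring. To get there, C8-C6 breaks and C8-C4 forms. In the drawn structures C6-C1 rises to a double bond and C1-C4 drops to a single bond. The reacting atoms C8, C4, C1 and C6 form a ring of four atoms at the transition state.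

The forecaster reasoned that a saturated carbon moving from one end of a three-carbon unit to the other would be poorly suited to a tight geometry. It thought that the two methyl groups on C8 should steady whatever open-shell or cationic character develops there as the old bond stretches. It reasoned that the amino group would help the remaining fragment to carry the other electron, which is probably mistaken, since that group sits on the middle carbon C1 and the electron would lie mainly on C4 and C6. The forecaster judged that giving up a conjugated five-membered ring for a three-membered ring and a ketene should cost energy. From this the forecaster concluded that the transition state should lie on the product side, with the new bond already partly made and the old bond stretched beyond it. The barrier was expected to be high.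

Now the computed geometry. The old bond starts from C8-C6 at 1.53 Å at the reactant end of the path, and the new one ends as C8-C4 at 1.52 Å at the product end of the path. At the saddle point the optimised structure has C8-C4 at 2.05 Å at the transition state. The forecast of 2.05 Å for C8-C4 came out exactly right, which counts as a hit. The other distance to ask about belongs to the departing bond, and the same structure shows C8-C6 at 2.38 Å. For this bond, the forecast of 2.35 Å for C8-C6 came out 0.03 Å too short, which counts as a hit. The motion across the saddle point has a single imaginary frequency of 576i cm-1, and within it C8-C4 makes up 52% of the stretching of the two forming and breaking bonds in the imaginary mode, while C8-C6 makes up 48% of the stretching of the two forming and breaking bonds in the imaginary mode.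

How far has the bonding changed at that point? A convention is needed here: by bond order is meant the Wiberg bond order in the IAO basis, by charge the IAO charge, at B3LYP-D3(BJ)/def2-SVP. The calculation finds C8-C4 with a bond order of 0.49 at the transition state and C8-C6 with a bond order of 0.24. The two bonds that only change their order appear as C6-C1 with a bond order of 1.47 and C1-C4 with a bond order of 1.17. C8-C4 has covered 53% of the way to its product bond order, and C8-C6 has covered 76% of the way to its product bond order. On average the two forming and breaking bonds stand at 65% of their change in bond order. On the position of the saddle point along the path, the blind forecast that the transition state would be late holds: this is a late transition state.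

The energies remain. Throughout, energies are given in electronic energy at ωB97M-V/def2-TZVP//B3LYP-D3(BJ)/def2-SVP in the gas phase, unless something else is named, and a barrier is counted from the minimum at the reactant end of the path. The path has a single stage. The two ends of that path are separated by a reaction energy of 44.7 kcal/mol in electronic energy between the minima at the two ends of the path at ωB97M-V/def2-TZVP//B3LYP-D3(BJ)/def2-SVP in the gas phase. The climb to the saddle point comes out as a 91.3 kcal/mol barrier in electronic energy above the minimum at the reactant end of the path at ωB97M-V/def2-TZVP//B3LYP-D3(BJ)/def2-SVP in the gas phase. Regarding that height, the blind forecast of 48.0 kcal/mol for the barrier in electronic energy above the minimum at the reactant end of the path at ωB97M-V/def2-TZVP//B3LYP-D3(BJ)/def2-SVP in the gas phase came out 43.3 kcal/mol too low.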